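`CC[CH2:4][C@H:9](CC)[N+:7](C)(C)[O-:6]>>CC/[CH:4]=[CH:9]/CC.C[N:7](C)[OH:6]`

`CC[C@H:9]([CH2:4]C(F)(F)F)[N+:7](C)(C)[O-:6]>>CC/[CH:9]=[CH:4]/C(F)(F)F.C[N:7](C)[OH:6]`

Read from left to right, both reactions drawn here are of one class: each is a Cope elimination.

The single change between the two structures is the group on C4: an ethyl group in the ethyl member, a trifluoromethyl group in the trifluoromethyl member. Everything else in the two reactants is shared. Each is an amine oxide: N7 carries two methyl groups and a formal positive charge, O6 carries the formal negative charge, and N7 is bonded to C9. C9 also bears an ethyl group and one hydrogen. C4 is the neighbouring carbon, and it holds H4.

Bond changes, the same for both members: H4-O6 forms, H4-C4 breaks and C9-N7 breaks. C4-C9 rises to a double bond. The changed group sits directly on a reacting atom, C4, the carbon that gives up H4, and next to C9, the carbon that gives up N7. Its own bond to C4 stays intact in both members.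

Each reaction gives two products. One is dimethylhydroxylamine, with the former H4 on O6, the same molecule in both. The other is an alkene with its double bond at C4-C9, drawn trans: ethyl on both alkene carbons in the ethyl member, ethyl on C9 and trifluoromethyl on C4 in the trifluoromethyl member.

The numbers compared are barriers at B3LYP-D3(BJ)/def2-SVP in the gas phase; at 1.0 kcal/mol or less a gap counts as too close to call; each structure is optimised at B3LYP-D3(BJ)/def2-SVP, and the harmonic frequencies are computed on it at the same level; either member's barrier starts from the reactant at its lowest located minimum; zero-point-corrected means that the zero-point energy of the harmonic vibrations is added to the electronic energy.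

In electronic energy the calculation gives 15.6 kcal/mol for the ethyl member and 12.8 kcal/mol for the trifluoromethyl member; the trifluoromethyl member's is the lower by 2.8 kcal/mol.

In the zero-point-corrected energy the barrier is 11.1 kcal/mol for the ethyl member and 8.5 kcal/mol for the trifluoromethyl member; between the two lies a gap of 2.6 kcal/mol, the trifluoromethyl member being the lower.

Between electronic energy and the zero-point-corrected energy the two barriers move by -4.5 kcal/mol (the ethyl member) and -4.3 kcal/mol (the trifluoromethyl member); taken as the trifluoromethyl member's barrier less the ethyl member's, the gap is -2.8 kcal/mol in electronic energy and -2.6 kcal/mol in the zero-point-corrected energy, a move of 0.2 kcal/mol.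

For the 65 pairs counted in this class, which 82 reactions make up, 4.3 kcal/mol is the median size of a barrier's move and 0.4 kcal/mol that of a gap's; eight of ten gaps move by 0.7 kcal/mol or less; of the 57 pairs with a called gap in electronic energy the order is the same in the zero-point-corrected energy for 56, the other way round for none and too close to call for 1; this pair is among those counted.

When a further pair of the class is taken up, carry the gap over from electronic energy to the zero-point-corrected energy unchanged and allow 0.7 kcal/mol, which covers eight cases of ten; a single barrier is another matter: its median move, 4.3 kcal/mol, is at least twice the gap's, 0.4 kcal/mol; these numbers are on the change of the kind of energy alone, not on how true the harmonic treatment is.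

Here the gap moves by 0.2 kcal/mol, which is within the allowance of 0.7 kcal/mol; the trifluoromethyl member has the lower barrier in electronic energy and in the zero-point-corrected energy alike: the order holds.

How often such an estimate holds was counted on some computed cases of the class; for further cases it may hold less often.

With the geometries unchanged, a better level, ωB97M-V/def2-TZVP, gives electronic barriers of 25.8 kcal/mol for the ethyl member and 20.7 kcal/mol for the trifluoromethyl member.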